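Let us put both structures on the board and read them slowly. The reactant is `CCC(=O)/[CH:8]=[CH:4]/[CH2:3][O:2][CH:1]=[CH2:5]`, the product `CCC(=O)[C@@H:8]([CH2:5][CH:1]=[O:2])[CH:4]=[CH2:3]`. In the reactant O2 is an ether oxygen between two unsaturated arms. On one side it carries the vinyl group, C1 doubly bonded to the terminal methylene C5. On the other side it carries the methylene C3, and C3 is bonded to C4 of the C4-C8 double bond. C8 in turn is bonded to a ketone carbonyl that bears an ethyl group, so the alkene of that arm stands next to a carbonyl group.

Now we go through the bonds. C5-C8 forms. O2-C3 breaks. C1-O2 rises to a double bond and gives the aldehyde of the product. C3-C4 rises to a double bond and gives the new terminal vinyl group. C5-C1 drops to a single bond, and C4-C8 drops to a single bond. In the product C8 is a stereocentre holding the ketone, the vinyl group and the chain to the aldehyde. The reacting atoms form a ring of six at the transition state, and the calculation finds it as a boat, with the ketone carbonyl s-cis to the C4-C8 double bond.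

What do we want to know? Do the breaking carbon-oxygen bond and the forming carbon-carbon bond change in one go or in turn, and if in turn, which one goes ahead? Where on the path does the transition state lie? How high is the climb?

Two conventions before any number goes on the board. For the electronic bookkeeping, charges are IAO charges and bond orders are Wiberg bond orders in the IAO basis. For the energetics, energies are given in electronic energy at B3LYP-D3(BJ)/def2-SVP in the gas phase, unless something else is named, and a barrier is counted from the minimum at the reactant end of the path.

We start on the reactant side of the path and look at the two ends of the ring, the ether bond and the gap between the two carbon termini. In the calculation, at 26% of the stretch of the path in which the bonds change the electronic energy at B3LYP-D3(BJ)/def2-SVP in the gas phase is 28.5 kcal/mol above the minimum at the reactant end of the path, with C5-C8 at 2.58 Å (bond order 0.13), O2-C3 at 1.83 Å (0.57).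

Next we ask where the top is. On this path the transition state comes at 40% of the stretch of the path in which the bonds change. The computed profile has a barrier of 30.8 kcal/mol in electronic energy above the minimum at the reactant end of the path at B3LYP-D3(BJ)/def2-SVP in the gas phase. Single points on the same geometries yield a barrier of 37.6 kcal/mol in electronic energy above the minimum at the reactant end of the path at ωB97M-V/def2-TZVP//B3LYP-D3(BJ)/def2-SVP in the gas phase.

Beyond the top we look at the same two contacts again, now on the product side. There, at 75% of the stretch of the path in which the bonds change the electronic energy at B3LYP-D3(BJ)/def2-SVP in the gas phase is 18.6 kcal/mol above the minimum at the reactant end of the path, with C5-C8 at 2.02 Å (bond order 0.68), O2-C3 at 2.36 Å (0.07).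

That leaves the question of sequence between the two bonds drawn as breaking and forming. Followed from end to end, along the path the bonds change in one stage, and along the path O2-C3 changes before C5-C8.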